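Two bonds meet at one carbon here: what do they look like at the saddle point, and how high is the barrier? Take the drawing to begin with: `O=c1c2ncc[n:4]c2n(Cc2ccccc2)c([nH]1)=O.C[CH2:3][Br:1]>>O=c1[nH]c(c2ncc[n+:4](c2n1Cc1ccccc1)[CH2:3]C)=O.[Br-:1]`. The change drawn is a substitution of halide by the ring nitrogen of a pyridine-type heteroarene.

Now read the structures with me. What has to change? N4-C3 forms and C3-Br1 breaks, and no other connection in the drawing differs between the two sides. What sits around N4? The ring in question has six atoms, two of them nitrogen, and it is fused to a second six-membered ring that carries two carbonyl groups. The fusion carbon next to N4 is bonded to the nitrogen bearing the benzyl group. And what sits on C3? You see a methyl group, two hydrogens and Br1. On the right of the arrow, N4 bears the ethyl group and a positive formal charge, and bromine stands alone as bromide.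

That gives you some questions. How long are the two bonds at the saddle point? How straight is the line through N4, C3 and Br1? Which partner gives up charge? And what is the cost?

Begin left of the arrow, where you have a C3-Br1 length of 1.95 Å at the path's start. The transition state shows 1.83 Å for N4-C3 and 2.64 Å for C3-Br1 at the saddle. And the line? You find an angle N4-C3-Br1 of 163° in the transition state.

Wiberg bond orders and charges are from GFN2-xTB. How much of each bond is there? The saddle point has a bond order of 0.56 for N4-C3 in the transition structure and a bond order of 0.29 for C3-Br1.

Now the partners: which one gives? In the calculation, the substrate has given up charge at the transition state, and the bromoethane has taken up charge at the transition state.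

What about the right side of the arrow? There you find N4-C3 of length 1.49 Å at the path's product end.

That leaves the cost. Behind the geometries and energies stands OrbMol v2 (a neural network potential). One convention for what comes next: energies are gas-phase electronic energy, measured from the complex of both partners, save where noted. For this step the calculation returns a barrier of 48.0 kcal/mol. The path was followed from a single starting conformer. The potential was built to copy ωB97M-V in def2-TZVPD.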